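Start with the groups on the reacting atoms, and read them straight off the drawing: `[N-:6]=[N+:8]=[O:3].Clc1ccccc1C[C:7]#[CH:2]>>Clc1ccccc1C[c:7]1[o:3][n:8][n:6][cH:2]1`. As drawn, from left to right, this step is a 1,3-dipolar cycloaddition of nitrous oxide to an alkyne. What does the alkyne carry? Its end carbon, C2, bears one hydrogen. Its inner carbon, C7, bears a methylene group, and that methylene links it to a benzene ring with a chlorine on the neighbouring ring carbon. And the other molecule? You have a chain of three atoms with no substituent on it: N6 at one end with a negative formal charge, N8 in the centre with a positive one, and O3, uncharged, at the other end. Which end meets which carbon? Two bonds form: O3-C7 joins the oxygen to the carbon with the methylene group, and N6-C2 joins the terminal nitrogen to the carbon with the hydrogen. The product is a five-membered ring, and the benzyl-type substituent hangs from C7 on that ring. In that ring, O3-N8 drops to a single bond, and C2-C7 drops from a triple to a double bond. Every barrier is taken from the separated molecules; a solvent model enters by single points alone, on the geometries optimised in the gas phase; one level serves throughout, B3LYP-D3(BJ)/def2-SVP, and the energies are electronic. This step's barrier is 23.1 kcal/mol in the gas phase and 23.7 kcal/mol in a conductor-like polarizable continuum model of toluene; that makes a shift of +0.6 kcal/mol. In the class as counted, 99 steps, the shift of the barrier has +1.0 kcal/mol as its median and +0.8 kcal/mol to +1.3 kcal/mol as the span of eight in ten; this step, itself counted, lies below that span. If a further step of this class is in question, add 1.0 kcal/mol to the value in the gas phase, and the result estimates that step's barrier in the conductor-like model of toluene, in most cases within 0.3 kcal/mol (so far does the span reach from its median); what the margin covers is the shift's spread among the counted steps, not a model's error. On the present step 23.1 kcal/mol plus 1.0 kcal/mol comes out at 24.1 kcal/mol, beside 23.7 kcal/mol computed in the conductor-like model of toluene, and that leaves 0.4 kcal/mol, outside the margin; with nothing added the gap would be 0.6 kcal/mol.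

How often such an estimate holds was counted on some computed cases of the class; for further cases it may hold less often.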